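`COC(=O)[C:7](C#N)=[N+:8]=[N-:5].COC(=O)[C:9]#[N:3]`

The ring to watch holds five atoms, C7, N8, N5, N3 and C9, and they come together in `COC(=O)[C:7](C#N)=[N+:8]=[N-:5].COC(=O)[C:9]#[N:3]>>COC(=O)[C@:7]1(C#N)[N:8]=[N:5][N:3]=[C:9]1C(=O)OC`. The step drawn here, read from left to right, is a 1,3-dipolar cycloaddition of a diazo compound to a cyano group. Reading the drawing, C7 of the diazo compound bonds to C9 of the second molecule, and N5 at the end of the diazo unit bonds to N3. That makes two new bonds, C7-C9 and N5-N3. C7-N8 drops to a single bond. C9-N3 is drawn triple on the left and double on the right. The cyano group on C7 stays as drawn.

How high is the climb to the saddle point where these changes happen? Which kind of energy is it quoted in, and from what is it counted?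

To have one footing, unless the sentence names something else, read every energy as electronic energy at ωB97M-V/def2-TZVP on geometries from B3LYP-D3(BJ)/def2-SVP in the gas phase and every barrier as measured from the separated molecules. On that footing the climb comes to a 25.1 kcal/mol barrier at ωB97M-V/def2-TZVP//B3LYP-D3(BJ)/def2-SVP in the gas phase, in electronic energy, above the separated molecules.

Now the kinds of energy, one at a time. Zero-point energy is the vibrational energy that a molecule keeps even in its lowest state. Putting it in gives a 25.7 kcal/mol barrier at ωB97M-V/def2-TZVP//B3LYP-D3(BJ)/def2-SVP in the gas phase, in electronic energy with zero-point energy, above the separated molecules. Enthalpy brings a 25.3 kcal/mol barrier at ωB97M-V/def2-TZVP//B3LYP-D3(BJ)/def2-SVP in the gas phase, in enthalpy, above the separated molecules. Free energy is the next stop, with a 38.5 kcal/mol barrier at ωB97M-V/def2-TZVP//B3LYP-D3(BJ)/def2-SVP in the gas phase, in free energy (harmonic, 1 atm), above the separated molecules. A different handling of the low modes yields a 39.7 kcal/mol barrier at ωB97M-V/def2-TZVP//B3LYP-D3(BJ)/def2-SVP in the gas phase, in free energy (low modes after Grimme, 1 atm), above the separated molecules. Moving the standard state gives a 36.6 kcal/mol barrier at ωB97M-V/def2-TZVP//B3LYP-D3(BJ)/def2-SVP in the gas phase, in free energy (harmonic, 1 M), above the separated molecules. With the low modes handled the other way on that same state, the figure is a 37.8 kcal/mol barrier at ωB97M-V/def2-TZVP//B3LYP-D3(BJ)/def2-SVP in the gas phase, in free energy (low modes after Grimme, 1 M), above the separated molecules. All these numbers belong to one and the same saddle point.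

The starting point is the other choice. The two partners also form a complex, the minimum at the reactant end of the path. Counting from that minimum, the calculation has a 32.3 kcal/mol barrier at ωB97M-V/def2-TZVP//B3LYP-D3(BJ)/def2-SVP in the gas phase, in electronic energy, above the complex of the two partners. In free energy the same start gives a 33.8 kcal/mol barrier at ωB97M-V/def2-TZVP//B3LYP-D3(BJ)/def2-SVP in the gas phase, in free energy (harmonic, 1 M), above the complex of the two partners.

Counted from the complex of the two partners the barrier in electronic energy at B3LYP-D3(BJ)/def2-SVP in the gas phase is 10.0 kcal/mol higher than counted from the separated molecules. The depth of the complex is no sharp number here: in a double-zeta basis close partners borrow each other's basis functions, and that lowers both the complex and the transition state by a few kcal/mol against the separated molecules.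

The path ends at `COC(=O)[C:9]1=[N:3][N:5]=[N:8][C@@:7]1(C#N)C(=O)OC`, with C7 now carrying both the cyano group and an ester group. The step has a 5.1 kcal/mol reaction energy at ωB97M-V/def2-TZVP//B3LYP-D3(BJ)/def2-SVP in the gas phase, in electronic energy, between the minima at the two ends of the path. The same path carries an 11.7 kcal/mol reaction energy at B3LYP-D3(BJ)/def2-SVP in the gas phase, in electronic energy, between the minima at the two ends of the path.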